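Exam question: in the step `N#Cc1cc(-c2cccc(OC(F)(F)F)c2)c[c:8]c1N(C[CH:7]=[CH2:6])C(=O)C1=C(C(=O)O)CCC1>>N#Cc1cc(-c2cccc(OC(F)(F)F)c2)c[c:8]2c1N(C(=O)C1=C(C(=O)O)CCC1)C[C@H:7]2[CH2:6]`, which bonds change, how long are they at the transition state, how high does the barrier lie, and where does the step finish?

C8 is a carbon of a benzene ring that carries no hydrogen, and it is the radical centre of the reactant. One neighbour of C8 is a ring carbon with a hydrogen; the other is the ring carbon that bears the nitrogen. The next ring carbon beyond that one bears the cyano group. The nitrogen holds two other groups: an allyl group, and a carbonyl group joined to a cyclopentene ring that carries a carboxylic acid group. C7 is the inner alkene carbon of the allyl group, linked to the nitrogen through a methylene group, and C6 is its terminal methylene carbon.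

The drawing shows a closure of a five-membered ring by an aryl radical on an allyl group.

One bond forms, C7-C8, and no drawn bond breaks. C6-C7 drops to a single bond, and the product has its radical centre on C6.

How far apart are C7 and C8 in the transition state, and how far has C6-C7 stretched there? The computed structure shows a C7-C8 length of 2.33 Å in the transition structure and C6-C7 at 1.34 Å in the transition state. For comparison, the two bonds appear as C6-C7 at 1.32 Å at the path's start and C7-C8 at 1.52 Å at the product end of the path, with a C6-C7 length of 1.48 Å at the path's product end.

Now the energies: barriers start from the path's first minimum, as gas-phase electronic energy. The origin of the structures and energies is OrbMol v2 (a neural network potential).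

How high is the step? The calculation gives a barrier of 1.9 kcal/mol. The path was followed from one starting conformer.

Where does the step finish? It closes with a reaction energy of -35.1 kcal/mol, between the two end minima. The potential imitates ωB97M-V in def2-TZVPD.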